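The groups on and next to the reacting atoms can be read straight off the drawing: `COC(=O)[C:10]1=[C:1](OC(F)(F)F)[C@@H:8]2[CH:4]=[CH:11][C@H:9]1[CH2:7][CH2:2]2>>COC(=O)[c:10]1[c:1](OC(F)(F)F)[cH:8][cH:4][cH:11][cH:9]1.[CH2:7]=[CH2:2]`. The step drawn here, read from left to right, is a retro-Diels-Alder loss of an alkene from a bicyclooctadiene to an arene.

The reactant is a bicyclic ester with eight ring carbons. C8 and C9 are its bridgeheads, each bearing one hydrogen, and three bridges of two carbons each run between them. One bridge is the C1-C10 double bond, and it carries both substituents: C10 holds the methyl ester group, and C1 holds the trifluoromethoxy group, attached through its oxygen. C1 is joined to bridgehead C8, and C10 is joined to bridgehead C9. The second bridge is the C4-C11 double bond, with one hydrogen on each carbon; C4 is joined to C8, and C11 is joined to C9. The third bridge is the saturated one: C2 and C7 are two methylene groups joined by a single bond, with C2 attached to C8 and C7 attached to C9.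

The other side of the arrow shows two molecules. Two bonds break, C8-C2 and C9-C7, and no bond forms between atoms that were apart in the reactant. C7-C2 rises to a double bond, and C2 and C7 leave as ethene, each a methylene end. The six carbons that remain, C1, C10, C9, C11, C4 and C8, make up a new benzene ring. C8-C1, C8-C4, C10-C9 and C9-C11 gain double-bond character, and C1-C10 and C11-C4, double as drawn in the reactant, are now ring bonds of the arene. C8 and C9 each bear one hydrogen as their sole substituent, and the ester group and the trifluoromethoxy group stand on neighbouring ring carbons.

Both barriers count from the reactant at its lowest located minimum, at B3LYP-D3(BJ)/def2-SVP, with geometries and harmonic frequencies of that level, as an ideal gas at 298.15 K and 1 atm; in this class one molecule passes through the saddle point. A Gibbs free energy of activation adds to the electronic barrier the changes in zero-point energy, thermal enthalpy and, times minus the temperature, entropy. This reaction's barrier: 29.2 kcal/mol in electronic energy, 26.2 kcal/mol in free energy; the correction is -3.0 kcal/mol. The entropy term alone comes to -0.5 kcal/mol: a single molecule keeps its translation and nearly all its rotation on the way to the saddle point. Four in five of 113 counted reactions of the class show a correction from -3.4 kcal/mol to -2.7 kcal/mol, median -3.0 kcal/mol; here it lies inside that range. Taking 3.0 kcal/mol off the electronic barrier of each of these reactions gave the one in free energy to within 0.4 kcal/mol in at least four cases in five: the margin to keep. 29.2 kcal/mol less 3.0 kcal/mol leaves 26.2 kcal/mol; computed: 26.2 kcal/mol; the gap, 0.0 kcal/mol, lies inside the margin.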